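`CC(C)(c1ccco1)[C:5]#[CH:7].C[S:9][OH:6]>>CC(C)(c1ccco1)[C:5](=[CH2:7])[S@@:9](C)=[O:6]`

`CC(C)(c1cccc(Cl)c1)[C:5]#[CH:7].C[S:9][OH:6]>>CC(C)(c1cccc(Cl)c1)[C:5](=[CH2:7])[S@@:9](C)=[O:6]`

As drawn, from left to right, either reaction is a syn addition of a sulfenic acid to an alkyne over five centres, giving the vinyl sulfoxide.

The single change between the two structures is the aromatic ring on the alkyne. The 2-furyl member carries a furan ring of five atoms, one of them oxygen, joined through the ring carbon next to that oxygen. The 3-chlorophenyl member carries a benzene ring with a chlorine atom meta to the point of attachment. In each alkyne, C7 is a terminal carbon bearing one hydrogen atom and triply bonded to C5, and C5 is bonded to a quaternary carbon that holds two methyl groups and the ring. The changed group stands on that quaternary carbon, which neither gains nor loses a bond, and one atom separates the ring from C5. The partner in both reactions is methanesulfenic acid, in which S9 carries a methyl group and O6, and O6 carries H6. Two bonds form and one breaks: the O6-H6 bond breaks, the new C7-H6 bond forms, and the new C5-S9 bond joins sulfur to the internal alkyne carbon. C7-C5 drops to a double bond, and S9-O6 rises to a double bond. Each product has a terminal methylene group at C7, holding H6 and the original alkyne hydrogen. C5 holds S9 and the quaternary carbon, and S9 bears its methyl group and O6, drawn as a sulfoxide oxygen.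

The energies at both levels rest on the geometries optimised at B3LYP-D3(BJ)/def2-SVP; gaps of 1.0 kcal/mol or less are left uncalled; the numbers compared are electronic energies in the gas phase; a barrier means, for both members, the height above the separated molecules.

At B3LYP/def2-SVP, the 2-furyl member has a barrier of 12.9 kcal/mol and the 3-chlorophenyl member one of 14.0 kcal/mol; the 2-furyl member's is the lower by 1.1 kcal/mol.

At B3LYP-D3(BJ)/def2-SVP the barrier is 3.0 kcal/mol for the 2-furyl member and 3.2 kcal/mol for the 3-chlorophenyl member; at 0.2 kcal/mol apart the two are too close to call.

Going from B3LYP/def2-SVP to B3LYP-D3(BJ)/def2-SVP, the barrier of the 2-furyl member moves by -9.9 kcal/mol, that of the 3-chlorophenyl member by -10.8 kcal/mol: the gap (the 3-chlorophenyl member's barrier less the 2-furyl member's) goes from +1.1 kcal/mol to +0.2 kcal/mol and so moves by 0.9 kcal/mol.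

Taking the counted pairs of the class together, 212 pairs of 169 reactions, a barrier's move has a median size of 6.9 kcal/mol, a gap's move one of 0.5 kcal/mol, and eight of ten gaps move by no more than 1.2 kcal/mol; among the 98 pairs with a called gap at B3LYP/def2-SVP the order is the same at B3LYP-D3(BJ)/def2-SVP for 79, the other way round for none and too close to call for 19; this pair is one of those counted.

For a further pair of this class, the gap at B3LYP/def2-SVP stands for the gap at B3LYP-D3(BJ)/def2-SVP, give or take 1.2 kcal/mol in eight cases of ten; against a gap's 0.5 kcal/mol, a barrier's own median move is 6.9 kcal/mol: twice as much or more; these numbers leave aside how near either level comes to the truth.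

Here the gap moves by 0.9 kcal/mol and so lies within the 1.2 kcal/mol that eight of ten keep; the 2-furyl member has the lower barrier at B3LYP/def2-SVP; at B3LYP-D3(BJ)/def2-SVP the two are too close to call.

How often such an estimate holds was counted on some computed cases of the class; for further cases it may hold less often.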